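The forecaster could see the structures, the bonds that change, the level, the medium and what was asked, and it could see no number of the calculation. The reaction as drawn is `C[N+:9](=[CH2:1])[CH2-:7].COC(=O)O[CH:8]=[C:6](C)C>>COC(=O)O[C@@H:8]1[CH2:1][N:9](C)[CH2:7][C:6]1(C)C`.

The step drawn here, read from left to right, is a 1,3-dipolar cycloaddition of an azomethine ylide to an alkene.

Partner A is `[CH2:1]=[N+:9]([CH2-:7])C`, which bears C1, C7 and N9, and partner B is `COC(=O)O[CH:8]=[C:6](C)C`, which bears C6 and C8. In partner A, N9 stands between C1 and C7 and carries a methyl group. These two carbons are the ends that must reach the alkene of partner B. C8 carries the oxygen of the methoxycarbonyloxy group and a hydrogen, and C6 carries two methyl groups. Two new bonds are drawn, C1-C8 and C7-C6. The product holds a five-membered ring of C8, C1, N9, C7 and C6.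

What should a reader of these structures alone look for? The forecaster judged the ylide to be unstabilized and very reactive. It thought the alkene only weakly polarized by the oxygen on C8. From such a pairing one would expect an early transition state with both forming bonds still long. The forecaster reasoned that the two ends of the ylide were electronically equivalent, so any imbalance would come from the alkene. The forecaster argued that C8 was the more accessible and more electrophilic carbon, so the C1-C8 bond should be the more advanced. The two methyl groups on C6 should keep C7 at a greater distance and add to the barrier. The forecaster reasoned that counting from the complex would leave part of the lost freedom already paid, and it expected the free energy correction to add to the barrier all the same.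

How long are the two forming bonds at the saddle point? The optimised structure there has a single imaginary frequency of 324i cm-1. The calculation places C1-C8 at 2.46 Å at the transition state. The forecast of 2.20 Å for C1-C8 was 0.26 Å too short. For the other new bond, the same structure has C7-C6 at 2.46 Å. The forecast of 2.45 Å for C7-C6 was 0.01 Å too short, which counts as a hit. The closed ring has C1-C8 at 1.54 Å at the product end of the path and C7-C6 at 1.57 Å.

How far have these bonds come in electronic terms? The bond orders are of Wiberg's kind, in the IAO basis and the charges are IAO charges, at B3LYP-D3(BJ)/def2-SVP. The saddle point carries a C1-C8 bond order of 0.25 at the transition state and a C7-C6 bond order of 0.25. The two forming bonds have made 26% of their change in bond order on average. The blind forecast that the transition state would be early holds: the transition state is early.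

Do the two new bonds share the work? C7-C6 and C1-C8 are about equally far along at the transition state, and along the path C7-C6 and C1-C8 change together. Of the stretching of the two forming bonds in the imaginary mode, C1-C8 makes up 47%. The path has a single stage.

What has become of the bonds that the partners bring with them? The computed structure has a C1-N9 bond order of 1.34 at the transition state, an N9-C7 bond order of 1.32 and a C8-C6 bond order of 1.57.

Which way does charge travel between the partners? At the saddle point, partner A has given up 0.13 e of charge at the transition state, and partner B has taken up 0.13 e of charge at the transition state. Among the frontier orbitals, the gap from the HOMO of partner A to the LUMO of partner B at B3LYP-D3(BJ)/def2-SVP, 4.4 eV, is smaller than the gap from the HOMO of partner B to the LUMO of partner A at B3LYP-D3(BJ)/def2-SVP, 6.3 eV.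

What does the passage cost? The setting, unless another is named: free energy (harmonic, 1 atm), ωB97M-V/def2-TZVP//B3LYP-D3(BJ)/def2-SVP, the gas phase, with a barrier measured from the complex of the two partners. Each partner must first be bent into its shape at the saddle point, and in the calculation the electronic distortion energy of partner A at B3LYP-D3(BJ)/def2-SVP in the gas phase, 5.9 kcal/mol, is smaller than that of partner B, 7.4 kcal/mol. Opposite these two costs stands an electronic interaction energy of -14.8 kcal/mol between the two distorted partners at the transition state at B3LYP-D3(BJ)/def2-SVP in the gas phase.

How high is the pass, and where does the path end? The whole step comes with a -54.4 kcal/mol reaction energy between the minima at the two ends of the path, in free energy (harmonic, 1 atm) at ωB97M-V/def2-TZVP//B3LYP-D3(BJ)/def2-SVP in the gas phase. On the way to the ring, the calculation gives an 11.8 kcal/mol barrier above the complex of the two partners, in free energy (harmonic, 1 atm) at ωB97M-V/def2-TZVP//B3LYP-D3(BJ)/def2-SVP in the gas phase. The blind forecast of 16.0 kcal/mol for the barrier in free energy (harmonic, 1 atm) above the complex of the two partners at ωB97M-V/def2-TZVP//B3LYP-D3(BJ)/def2-SVP in the gas phase was 4.2 kcal/mol too high.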